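Two cyano groups stand on the reacting carbons of `C/[N+:5]([CH2-:8])=[CH:3]\C#N.N#C[C:2]#[CH:4]>>C[N:5]1[CH2:8][C:2](C#N)=[CH:4][C@H:3]1C#N`, one on C3 and one on C2.

The step drawn here, read from left to right, is a 1,3-dipolar cycloaddition of an azomethine ylide to an alkyne.

The ylide, `[CH2-:8]/[N+:5](C)=[CH:3]/C#N`, is built around N5, which carries a formal positive charge and a methyl group that stays out of the bond changes. On one side of N5 lies C8, a methylene end with a formal negative charge, joined to N5 by a single bond. On the other side lies C3, joined to N5 by a double bond and bearing one hydrogen and a cyano group. The two carbon ends of the ylide are therefore different: C8 has two hydrogens, and C3 has a hydrogen and a cyano group. The alkyne, `[CH:4]#[C:2]C#N`, has its triple bond between C2 and C4. C2 bears the cyano group, and C4 bears a hydrogen.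

As drawn, the methylene end C8 meets the cyano-bearing carbon C2, and C3 meets the hydrogen-bearing carbon C4. Two bonds form, C8-C2 and C3-C4, and the triple bond C4-C2 drops to a double bond. The product, `C[N:5]1[CH2:8][C:2](C#N)=[CH:4][C@H:3]1C#N`, has a new five-membered ring made of N5, C8, C2, C4 and C3. Its nitrogen is neutral, with three single bonds, and both formal charges are gone. C3 is now a stereocentre, bearing its hydrogen and its cyano group.

Barriers from the complex of the two partners, in electronic energy, in the gas phase, on geometries optimised at B3LYP-D3(BJ)/def2-SVP. From the separated molecules this step's barrier at B3LYP/def2-SVP reads 1.7 kcal/mol; they first bind to a complex 1.9 kcal/mol below them, and from that complex the barriers here are counted. The depth of the complex is no sharp number here: in a double-zeta basis close partners borrow each other's basis functions, and that lowers both the complex and the transition state by a few kcal/mol against the separated molecules. 3.6 kcal/mol at B3LYP/def2-SVP, 2.5 kcal/mol at B3LYP-D3(BJ)/def2-SVP: this step's barrier moves by -1.1 kcal/mol between the two. For that change the class's median is -2.2 kcal/mol over 137 steps computed alike; eight of ten lie between -2.9 kcal/mol and -1.2 kcal/mol; this step lies over the upper end of that span. The barrier at B3LYP/def2-SVP with the class's median added came within 1.0 kcal/mol of the barrier at B3LYP-D3(BJ)/def2-SVP in eight of ten or more of these steps: allow for as much on a next step of the class. For this step the sum is 1.4 kcal/mol and the barrier at B3LYP-D3(BJ)/def2-SVP 2.5 kcal/mol: 1.1 kcal/mol apart, outside the allowance; with nothing added the two barriers lie 1.1 kcal/mol apart; this step is one of the 137 steps counted.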